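`CO[C:2](=O)[C@@:4]1(C)[CH:1]=[CH:5][C:8](c2cc(F)cc(F)c2)=[CH:6]1>>CO[C:2](=O)[C@H:6]1[C:4](C)=[CH:1][CH:5]=[C:8]1c1cc(F)cc(F)c1`

`COC(=O)O[C:8]1=[CH:6][C@:4](C)([C:2](=O)OC)[CH:1]=[CH:5]1>>COC(=O)O[C:8]1=[CH:5][CH:1]=[C:4](C)[C@H:6]1[C:2](=O)OC`

Read from left to right, both reactions drawn here are of one class: each is a [1,5]-sigmatropic shift of an acyl group around a cyclopentadiene ring.

Handedness aside, the single change between the two structures is the group on C8: the 3,5-difluorophenyl member carries a 3,5-difluorophenyl ring there, joined through a ring carbon, and the methoxycarbonyloxy member carries a methoxycarbonyloxy group, joined through its oxygen. The rest of the drawing is the same in both, except that the stereocentre (C4 in the reactant, C6 in the product) is drawn with opposite handedness in the two members, which does not affect the barriers. Each reactant is a five-membered carbon ring with two double bonds in it. C4 is the one saturated ring carbon, and it bears a methyl group and a methyl ester, whose carbonyl carbon is C2. The ring double bonds are C1-C5 and C6-C8.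

In both members the ester group walks from C4 to the neighbouring ring carbon C6: C2-C4 breaks and C2-C6 forms. In the same step C4-C1 rises to a double bond, C8-C5 rises to a double bond, C6-C8 drops to a single bond and C5-C1 drops to a single bond. The changed group stands on C8, which neither gains nor loses a neighbour. C8 is next to C6, the atom that receives the ester, and two ring bonds away from C4, the atom that gives it up. Each product is again a five-membered ring with two double bonds. C6 is now the saturated carbon and bears a hydrogen and the ester, C4 keeps its methyl group on a double bond to C1, and C8 keeps the changed group on a double bond to C5.

No structure is optimised anew for the other kind of energy: geometries and harmonic frequencies are those of B3LYP-D3(BJ)/def2-SVP; the two barriers have the same kind of zero: the reactant at its lowest located minimum; the numbers compared are barriers at B3LYP-D3(BJ)/def2-SVP in the gas phase; at 1.0 kcal/mol or less a gap counts as too close to call; 298.15 K and 1 atm, ideal gas, are the conditions of the free energies. The barriers in electronic energy are 26.5 kcal/mol for the 3,5-difluorophenyl member and 28.7 kcal/mol for the methoxycarbonyloxy member, a gap of 2.2 kcal/mol with the 3,5-difluorophenyl member as the lower. In free energy the barrier is 27.1 kcal/mol for the 3,5-difluorophenyl member and 27.8 kcal/mol for the methoxycarbonyloxy member; with 0.7 kcal/mol between the two, the barriers are too close to call. With the change of the kind of energy the 3,5-difluorophenyl member's barrier moves by +0.6 kcal/mol and the methoxycarbonyloxy member's by -0.9 kcal/mol: the gap (the methoxycarbonyloxy member's barrier less the 3,5-difluorophenyl member's) goes from +2.2 kcal/mol to +0.7 kcal/mol and so moves by 1.5 kcal/mol. Across 155 counted pairs of 129 reactions in this class, barriers move by 0.6 kcal/mol in the median, gaps by 0.5 kcal/mol, each taken without its sign; in eight of ten pairs the gap moves by 1.0 kcal/mol at most; of the 65 pairs whose gap is called in electronic energy, the order in free energy is the same in 55, the reverse in none and too close to call in 10; this pair is one of those counted. If a further pair of this class is in question, take the gap in electronic energy as the estimate of the gap in free energy, usually to within 1.0 kcal/mol; a single barrier moves further, though by less than twice as much: 0.6 kcal/mol in the median against 0.5 kcal/mol; these numbers leave aside how near the harmonic treatment comes to the truth. This pair's own move of the gap, 1.5 kcal/mol, lies beyond the 1.0 kcal/mol that covers eight cases of ten; the order of the two is called in electronic energy and too close to call in free energy.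

How often such an estimate holds was counted on some computed cases of the class; for further cases it may hold less often.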